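The forecaster could see the structures, the bonds that change, the level, the medium and what was asked, and it could see no number of the calculation. The step as drawn is `[CH3:1][OH:8].COC(OC)/[CH:7]=[N:5]/C>>[CH2:1]=[O:8].COC(OC)[CH2:7][NH:5]C`. As drawn, from left to right, this step is an uncatalysed transfer of two hydrogens from an alcohol to an imine. Partner A is `[CH3:1][OH:8]`, which bears C1, H1, H8 and O8, and partner B is `C/[N:5]=[CH:7]/C(OC)OC`, which bears N5 and C7.

The drawing settles a good deal. In partner A, C1 carries three hydrogens, H1 among them, and O8 carries H8. In partner B, C7 and N5 are joined by a double bond. N5 carries a methyl group, while C7 carries one hydrogen and a carbon that bears two methoxy groups. The products are `[CH2:1]=[O:8]` and `C[NH:5][CH2:7]C(OC)OC`. H1-C1 breaks and H1-C7 forms; O8-H8 breaks and H8-N5 forms. C1-O8 rises to a double bond, and C7-N5 drops to a single bond. The drawing leaves open the height of the barrier, the lengths of the changing bonds at the saddle point and the position of that saddle point along the path.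

The forecaster pictured a single transition state carrying both hydrogens partly moved. It reasoned that H1 would travel as a hydride and that H8 would travel as a proton. The forecaster judged that taking a hydride from an unactivated alcohol carbon would be costly. It argued that an imine carbon should accept a hydride less readily than a carbonyl carbon because nitrogen is less electronegative than oxygen. The forecaster thought that the two methoxy groups on the neighbouring carbon should make C7 somewhat more electrophilic. It reasoned that the basic nitrogen should take up H8 easily. The forecaster assumed that the overall energy change would be close to neutral, and it concluded that the transition state should be central. It guessed one value for the barrier and one length each for H1-C7 and H8-N5 at the transition state.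

Now the calculation. What follows is electronic energy at ωB97M-V/def2-TZVP on geometries from B3LYP-D3(BJ)/def2-SVP in the gas phase wherever nothing else is named, with each barrier counted from the separated molecules. The located saddle point has a single imaginary frequency of 1147i cm-1, and along the path the bonds change in one stage. The height of this saddle point depends on the method applied to the same structures: keeping the structures of the saddle point and of the minima on both sides as B3LYP-D3(BJ)/def2-SVP gave them, the barrier in electronic energy above the separated molecules in the gas phase is 19.7 kcal/mol at B3LYP-D3(BJ)/def2-SVP, 22.3 kcal/mol at B3LYP-D3(BJ)/6-31G(d), 29.9 kcal/mol at M06-2X/6-311+G(d,p), 28.7 kcal/mol at ωB97X-D/def2-TZVP and 30.5 kcal/mol at ωB97M-V/def2-TZVP. The blind forecast of 38.0 kcal/mol for the barrier in electronic energy above the separated molecules at ωB97M-V/def2-TZVP//B3LYP-D3(BJ)/def2-SVP in the gas phase came out 7.5 kcal/mol too high. For the step as a whole, the calculation arrives at a -1.7 kcal/mol reaction energy in electronic energy between the separate, relaxed molecules of the two sides at ωB97M-V/def2-TZVP//B3LYP-D3(BJ)/def2-SVP in the gas phase.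

The two partners can then be considered separately. The electronic distortion energy of partner B at B3LYP-D3(BJ)/def2-SVP in the gas phase, 11.8 kcal/mol, is smaller than that of partner A, 58.3 kcal/mol. Next comes an electronic interaction energy of -50.5 kcal/mol between the two distorted partners at the transition state at B3LYP-D3(BJ)/def2-SVP in the gas phase. The frontier orbitals offer the HOMO of partner A at -7.3 eV at B3LYP-D3(BJ)/def2-SVP and the LUMO of partner B at -0.4 eV at B3LYP-D3(BJ)/def2-SVP. Of the two possible pairings, the gap from the HOMO of partner B to the LUMO of partner A at B3LYP-D3(BJ)/def2-SVP, 8.2 eV, is larger than the gap from the HOMO of partner A to the LUMO of partner B at B3LYP-D3(BJ)/def2-SVP, 6.9 eV.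

The question of the lengths comes next. On the carbon side, the optimised structure has an H1-C7 distance of 1.52 Å at the transition state. The forecast of 1.40 Å for H1-C7 came out 0.12 Å too short. The nitrogen side shows an H8-N5 distance of 1.16 Å. The forecast of 1.25 Å for H8-N5 came out 0.09 Å too long, which counts as a hit. The two breaking bonds begin at an H1-C1 distance of 1.11 Å at the reactant end of the path and an O8-H8 distance of 0.98 Å. At the saddle point they stand at an H1-C1 distance of 1.28 Å at the transition state and an O8-H8 distance of 1.34 Å.

The last matter is the position of the saddle point along the path. Bond orders are Wiberg bond orders in the IAO basis and charges are IAO charges, at B3LYP-D3(BJ)/def2-SVP. The bond order of H1-C7 at the transition state, 0.33, is smaller than that of H8-N5, 0.58, and the bond order of H1-C1 at the transition state, 0.59, is larger than that of O8-H8, 0.31. The calculation assigns C1 with a charge of -0.16 e at the reactant end of the path, and then C1 with a charge of -0.05 e at the transition state. On the route of H1, H1-C1 has made 38% of its change in bond order, and H1-C7 has made 36% of its change in bond order. On the route of H8, O8-H8 has made 62% of its change in bond order, and H8-N5 has made 61% of its change in bond order. On average the four forming and breaking bonds stand at 49% of their change in bond order. The blind forecast that the transition state would be central holds: the saddle point is central.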